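Across `C1CC1[C@@H:7]1O[CH2:9][CH:3]=[CH:1]1>>C1CC1[c:7]1o[cH:9][cH:3][cH:1]1.[H][H]`, one bond has to be made, H7-H9, and two have to be broken, H7-C7 and C9-H9. As drawn, from left to right, this step is a loss of dihydrogen from a five-membered ring (a 1,4-elimination across the ring). The reactant, `[CH:3]1=[CH:1][C@H:7](C2CC2)O[CH2:9]1`, is a dihydrofuran: a five-membered ring of four carbons and one oxygen that holds one carbon-carbon double bond, C1-C3. The ring runs from C7 through the oxygen to C9, on to C3 and C1, and back to C7. C7 and C9 are thus the two ring carbons bonded to oxygen, and they are also the two carbons that give up hydrogen. They are joined through the oxygen on one side and through C1 and C3 on the other. C7 carries H7 and a cyclopropyl group beside its two ring bonds, and it is drawn as a stereocentre. C9 is a methylene carbon: it carries H9 and a second hydrogen, which stays in place. C1 and C3 bear one hydrogen each. Both carbon-oxygen bonds of the ring remain, and the cyclopropyl ring stays intact. No atom carries a formal charge on either side. Three bonds of the ring change their order: C1-C3 drops to a single bond, C7-C1 rises to a double bond, and C3-C9 rises to a double bond. On the right stand `[H][H]`, made from H7 and H9, and the furan `[cH:3]1[cH:9]o[c:7](C2CC2)[cH:1]1`, in which C7 bears the cyclopropyl group and no hydrogen, and the stereocentre is gone. Gas phase, electronic energies, barriers from the reactant at its lowest located minimum; the geometries come from B3LYP-D3(BJ)/def2-SVP. The barrier of this step: 50.5 kcal/mol at B3LYP-D3(BJ)/def2-SVP; 51.1 kcal/mol at B3LYP-D3(BJ)/def2-TZVP; the move, +0.6 kcal/mol. Eight of ten of the 149 steps of its class computed alike show a move between +0.3 kcal/mol and +1.7 kcal/mol, with a median of +0.9 kcal/mol: this step lies inside that span. What to allow for on a next step of this class computed alike: 0.8 kcal/mol around the barrier at B3LYP-D3(BJ)/def2-SVP with the class's median added, as in eight of ten or more of these steps. Held against this step: the sum, 51.4 kcal/mol, lies 0.3 kcal/mol from the barrier at B3LYP-D3(BJ)/def2-TZVP, 51.1 kcal/mol: inside the allowance.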